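I start with what is drawn. The reactant is `[H]/[N:5]=[CH:7]/[C:8](N)=[CH:3]\C`. N5 carries a hydrogen and is double-bonded to C7. C7 is a methine carbon, singly bonded to C8. C8 bears an amino group and is double-bonded to C3. C3 carries a hydrogen and a methyl group. So I have a chain of four reacting atoms: N5, C7, C8, C3.

The product is `C[CH:3]1[CH:7]2[NH:5][C:8]21N`. Two three-membered rings share one edge, the link between C7 and C8. What must happen? C7-C3 forms. C8-N5 forms. C8-C3 drops to a single bond. C7-N5 drops to a single bond. The reacting atoms make a ring of four atoms at the transition state.

Now the expectations, before any number. The forecaster reasoned that the product gives up all conjugation and ties two small rings to one edge. It reasoned that the step should therefore cost a great deal of energy, and that the saddle should look like the product, hence late. On the sequence, the forecaster argued from polarity. It thought that C3 would be the nucleophilic carbon, with the amino group on its neighbour C8. It thought that C7 would be the electrophilic site. C3 was expected to reach for C7, which would push electron density onto N5. The forecaster pictured N5 swinging onto C8 only once that charge separation was set up. It concluded that a single saddle would be crossed but that the bonding events would be separated into two stages.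

I need conventions before I walk the path. For energies, barriers are counted from the minimum at the reactant end of the path; unless something else is named they are given in electronic energy, in the gas phase, at B3LYP-D3(BJ)/def2-SVP. For the bonds, bond orders are Wiberg bond orders in the IAO basis.

I go to the region of the top. What do the two new contacts look like there? The calculation gives that at 51% of the stretch of the path in which the bonds change the electronic energy at B3LYP-D3(BJ)/def2-SVP in the gas phase is 74.4 kcal/mol above the minimum at the reactant end of the path, with C7-C3 at 1.80 Å (bond order 0.70), C8-N5 at 2.06 Å (0.43). Where exactly is the saddle? In the calculation, the transition state comes at 47% of the stretch of the path in which the bonds change. On its position, the blind forecast that the transition state would be late does not hold: judged by how far the bond changes have come, the transition state is central.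

How high is the top? The calculation gives a 74.8 kcal/mol barrier in electronic energy above the minimum at the reactant end of the path at B3LYP-D3(BJ)/def2-SVP in the gas phase. A single-point energy on the same geometry gives a 75.4 kcal/mol barrier in electronic energy above the minimum at the reactant end of the path at ωB97M-V/def2-TZVP//B3LYP-D3(BJ)/def2-SVP in the gas phase. On the height, the blind forecast of 62.0 kcal/mol for the barrier in electronic energy above the minimum at the reactant end of the path at B3LYP-D3(BJ)/def2-SVP in the gas phase came out 12.8 kcal/mol too low.

Next I compare the two new bonds at the saddle. The calculation finds that at the transition state, C8-N5 is less advanced than C7-C3. I also note where each bond passes its midpoint. C7-C3 reaches half of its change at 37% of the stretch of the path in which the bonds change. C8-N5 reaches half of its change at 55% of that stretch. On the sequence, the blind forecast that C7-C3 would change before C8-N5 along the path has the numbers leaning in its favour: they put C7-C3 ahead, though not by enough on every measure for a firm call.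

Now the product end. I look at both rings there and at the energy that remains. The calculation gives that at 98% of the stretch of the path in which the bonds change the electronic energy at B3LYP-D3(BJ)/def2-SVP in the gas phase is 47.1 kcal/mol above the minimum at the reactant end of the path, with C7-C3 at 1.53 Å (bond order 0.95), C8-N5 at 1.62 Å (0.84).

One question is left: how is the bond change spread over the path? On that, the blind forecast that the path would run in two stages does not hold: along the path the bonds change in one stage.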